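What barrier does this step have, and how much do I allow for on a next step of its kind?

Read the groups at the reacting atoms off the drawing: `CC[C:8](C)=[N+:6]=[N-:7].CS[C:1]#[CH:9]>>CC[C@@:8]1(C)[N:6]=[N:7][CH:9]=[C:1]1SC`. The step drawn here, read from left to right, is a 1,3-dipolar cycloaddition of a diazo compound to an alkyne.

In the diazo compound, `CC[C:8](C)=[N+:6]=[N-:7]`, C8 bears a methyl group and an ethyl group and carries no hydrogen. C8 is joined by a double bond to N6, and N6 by a double bond to the end atom N7. N6 has a formal positive charge and N7 a formal negative charge. In the alkyne, `[CH:9]#[C:1]SC`, C1 and C9 share a triple bond. C1 bears a methylthio group, whose sulfur links C1 to a methyl group, and C9 bears one hydrogen.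

Each molecule brings two ends to the reaction: C8 and N7 on one side, C1 and C9 on the other. The drawing pairs C8 with the sulfur-bearing C1, and N7 with the hydrogen-bearing C9. Two bonds form, C8-C1 and N7-C9. C8-N6 drops to a single bond. C1-C9 drops from a triple bond to a double bond. N6-N7 is drawn as a double bond on both sides of the arrow.

At the saddle point, the reacting atoms C8, N6, N7, C9 and C1 form a ring of five atoms.

The product, `CC[C@@:8]1(C)[N:6]=[N:7][CH:9]=[C:1]1SC`, holds a new five-membered ring and no formal charges. C8 is now a stereocentre bearing the methyl and ethyl groups, C1 bears the methylthio group, and C9 bears its hydrogen.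

Counted from the separated molecules: electronic energies, gas phase, geometries from B3LYP-D3(BJ)/def2-SVP throughout. Between B3LYP/def2-SVP and B3LYP-D3(BJ)/def2-SVP this step's barrier moves by -8.1 kcal/mol: from 13.8 kcal/mol to 5.7 kcal/mol. Its class, 226 steps computed alike, has a median of -7.9 kcal/mol for that change, with eight of ten from -9.7 kcal/mol to -6.2 kcal/mol: this step lies inside that span. The barrier at B3LYP/def2-SVP with the class's median added came within 1.8 kcal/mol of the barrier at B3LYP-D3(BJ)/def2-SVP in eight of ten or more of these steps: allow for as much on a next step of the class. Held against this step: the sum, 5.9 kcal/mol, lies 0.2 kcal/mol from the barrier at B3LYP-D3(BJ)/def2-SVP, 5.7 kcal/mol: inside the allowance.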